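How high is the climb to break this four-membered ring open? Here is the step as drawn: `CO[C:2]1=[CH:4][C:3](=O)[C@H:1]1c1ccoc1>>CO/[C:2]([CH:4]=[C:3]=O)=[CH:1]\c1ccoc1`. As drawn, from left to right, this step is an electrocyclic ring opening of a cyclobutenone to a vinylketene.

I read the reactant atom by atom. C3 carries the carbonyl oxygen. C2 carries the methoxy group. C1 carries the furan ring and a hydrogen. C4 carries a hydrogen and is bonded to C2 and C3.

Now the product. The ring is gone. C3-C1 breaks. C3-C4 rises to a double bond, so C3 ends with two double bonds, one to oxygen and one to C4. C2-C1 rises to a double bond. C4-C2 drops to a single bond. The methoxy group stays on C2, and the furan ring stays on C1. No hydrogen changes its carbon.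

I fix my terms now: by bond order is meant the Wiberg bond order in the IAO basis, by charge the IAO charge, at B3LYP-D3(BJ)/def2-SVP.

Three things are open. How far has C3-C1 stretched at the transition state? Do the neighbouring bonds move along with it, or do they wait? Does charge gather at either end of the breaking bond?

I start with the length of the breaking bond. The optimised structures show C3-C1 measuring 1.58 Å at the reactant end of the path and C3-C1 measuring 2.14 Å at the transition state. Its bond order comes next: the saddle point has a bond order of 0.39 for C3-C1. C3-C1 has covered 59% of the way to its product bond order.

Now the neighbours, in the same structure. I read a bond order of 1.35 for C3-C4, a bond order of 1.23 for C2-C1 and a bond order of 1.32 for C4-C2.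

Then charge. The carbonyl carbon shows a charge of 0.38 e on C3 at the reactant end of the path and a charge of 0.40 e on C3 at the transition state. The carbon bearing the furan ring shows a charge of -0.17 e on C1 at the reactant end of the path and a charge of -0.25 e on C1 at the transition state.

Where does that leave the saddle point on the path? The transition state is central. Do the bonds change in separate stages? Along the path the bonds change in one stage.

Now the height. Unless something else is named, barriers are counted from the minimum at the reactant end of the path and given in free energy (low modes after Grimme, 1 atm), in the gas phase, at ωB97X-D/def2-TZVP//B3LYP-D3(BJ)/def2-SVP. The climb comes out as a barrier of 22.8 kcal/mol above the minimum at the reactant end of the path, in free energy (low modes after Grimme, 1 atm) at ωB97X-D/def2-TZVP//B3LYP-D3(BJ)/def2-SVP in the gas phase. And where does the step end? The path closes with a 3.2 kcal/mol reaction energy between the minima at the two ends of the path, in free energy (low modes after Grimme, 1 atm) at ωB97X-D/def2-TZVP//B3LYP-D3(BJ)/def2-SVP in the gas phase.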